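In `C[C:8]1([C:3]#[N:5])CC1` the atom C8 is a ring carbon of a cyclopropane. It carries four carbon neighbours: a methyl group, the two methylene carbons of the ring, and C3, the carbon end of a cyano group. N5 is the outer end of that group and is bonded to C3 alone.

What has to happen to reach `[C-:3]#[N+:5][C:8]1(C)CC1`? The cyano group stays in one unit but is attached the other way round. C8-C3 breaks and C8-N5 forms, as `C[C:8]1([C:3]#[N:5])CC1>>C[C:8]1([N+:5]#[C-:3])CC1` shows. C8, C3 and N5 are the only reacting atoms, so at the transition state they make up a ring of three atoms. In the product as drawn, N5 bears a formal positive charge and C3 a formal negative one.

What would one expect from the structures alone? The forecaster pictured C8 bound to both ends of the cyano group at the top of the path, with positive character on C8. The forecaster reasoned that the methyl group and the fourfold carbon substitution should help C8 to carry such character. It reasoned that membership in the three-membered ring would take that help away again. The forecaster assumed that the product would lie above the reactant in energy, so the barrier was expected to be pushed up further. The forecaster thought that the old bond would stretch while C8 swings across, and that the new bond would come in only near the top and beyond it. The forecaster inferred that a step costing energy should have its transition state toward the product side. No intermediate was expected on the way.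

Two conventions are needed for what comes next. For the energies, unless something else is named, an energy here is an electronic energy at B3LYP-D3(BJ)/def2-SVP in the gas phase, and a barrier is counted from the minimum at the reactant end of the path. For the bonds, by bond order is meant the Wiberg bond order in the IAO basis, by charge the IAO charge.

Where on the path does the top lie? The calculation finds that the transition state lies at 38% of the stretch of the path in which the bonds change. On this question the blind forecast that the transition state would be late does not hold: judged by how far the bond changes have come, the transition state is central.

How high is it? The calculation gives a barrier of 64.0 kcal/mol in electronic energy above the minimum at the reactant end of the path at B3LYP-D3(BJ)/def2-SVP in the gas phase. A single-point energy on the same geometry gives a barrier of 59.6 kcal/mol in electronic energy above the minimum at the reactant end of the path at ωB97M-V/def2-TZVP//B3LYP-D3(BJ)/def2-SVP in the gas phase. As for the height, the blind forecast of 57.0 kcal/mol for the barrier in electronic energy above the minimum at the reactant end of the path at B3LYP-D3(BJ)/def2-SVP in the gas phase came out 7.0 kcal/mol too low.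

What does the three-atom ring look like just beyond the top, where C8 holds on to both ends of the cyano group? According to the calculation, at 49% of the stretch of the path in which the bonds change the electronic energy at B3LYP-D3(BJ)/def2-SVP in the gas phase is 62.4 kcal/mol above the minimum at the reactant end of the path, with C8-N5 at 1.74 Å (bond order 0.55), C8-C3 at 1.79 Å (0.47).

How do the two bonds share the change? In the calculation C8-C3 reaches half of its change at 44% of the stretch of the path in which the bonds change, and C8-N5 reaches half of its change at 46% of that stretch. On the sequence: the blind forecast that C8-C3 would change before C8-N5 along the path stays open: the calculation does not settle it.

What remains is to look at the product end, where C8 should be attached through N5 and C3 should stand free. The calculation shows that at 99% of the stretch of the path in which the bonds change the electronic energy at B3LYP-D3(BJ)/def2-SVP in the gas phase is 38.8 kcal/mol above the minimum at the reactant end of the path, with C8-N5 at 1.47 Å (bond order 0.91), C8-C3 at 2.30 Å (0.05).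

Is there any resting place between the two ends? On the course of the path, the blind forecast that the path would run in one stage holds: the path runs in one stage.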